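Notes to self on the proton shift in `[H]/N=C/[NH:5][C:6](NC)=[O:8]`. What the forecaster could see: the two drawn structures, the list of bonds that change, the method and the medium. What it could not see: any energy, any distance, any bond order from the calculation.

Reading the structures myself. H5 sits on N5. N5 is bonded to C6, and C6 carries O8 as a carbonyl oxygen plus a methylamino group. On its other side N5 carries the carbon of an imine group. In the product `CN[C+:6]([OH:8])[N-:5][CH+][NH-]` the hydrogen is on oxygen. So N5-H5 breaks and O8-H5 forms. The atoms N5, C6, O8 and H5 close a ring of four atoms at the transition state. Nothing else joins in; there is one molecule on each side of the arrow.

Now the forecast. The forecaster reasoned that the hydrogen would have to bridge two atoms held close by C6. It expected the nitrogen lone pair and the carbonyl pi system to be poorly aligned for a straight transfer. With no second molecule to relay the proton, the forecaster expected a barrier like that of other unassisted shifts of this kind. The forecaster thought the imine-bearing substituent on N5 would steady the negative character growing there, and it thought the methylamino group would make O8 a better acceptor. The forecaster mistakenly judged that these two effects, which both help the transfer, would partly cancel, so it expected no shift of its barrier guess from them.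

For the geometry, the forecaster expected the hydrogen roughly midway between the two heavy atoms. It reasoned that a bond from nitrogen to hydrogen should be longer by nature than one from oxygen to hydrogen. It also assumed the step would cost some energy overall, so the saddle should lean a touch toward the product side. From both points the forecaster expected the breaking bond to be the longer of the two at the saddle. Its guess for the position of the transition state was central.

Then the calculation, geometry first. The starting point has an N5-H5 distance of 1.02 Å at the reactant end of the path, and the finished hydroxyl group has an O8-H5 distance of 0.97 Å at the product end of the path. At the saddle point the calculation gives lengths of 1.29 Å for O8-H5 and 1.36 Å for N5-H5 at the transition state.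

How far along is each bond? A convention to keep in mind: charges are IAO charges and bond orders are Wiberg bond orders in the IAO basis. By the calculation, N5-H5 has made 52% of its change in bond order at the transition state, and O8-H5 has made 48% of its change in bond order. The two heavy-atom bonds of the ring show a bond order of 1.30 for C6-O8 and a bond order of 1.30 for C6-N5. As for the course of the path, along the path N5-H5 and O8-H5 change together, and along the path the bonds change in one stage. The moving hydrogen appears as H5 with a charge of 0.29 e at the reactant end of the path and as H5 with a charge of 0.33 e at the transition state.

Energies next, with the convention written down once: energies are given in electronic energy at B3LYP-D3(BJ)/def2-SVP in the gas phase, unless something else is named, and a barrier is counted from the minimum at the reactant end of the path. For the climb the calculation gives a barrier of 44.4 kcal/mol in electronic energy above the minimum at the reactant end of the path at B3LYP-D3(BJ)/def2-SVP in the gas phase. The step as a whole comes with a reaction energy of 20.2 kcal/mol in electronic energy between the minima at the two ends of the path at B3LYP-D3(BJ)/def2-SVP in the gas phase. Checking the other functionals, the same saddle point gives a barrier in electronic energy above the minimum at the reactant end of the path in the gas phase of 45.3 kcal/mol at M06-2X/def2-TZVP, 45.1 kcal/mol at ωB97M-V/def2-TZVP and 44.4 kcal/mol at B3LYP-D3(BJ)/def2-SVP.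

Verdicts, item by item. On the height of the climb: the blind forecast of 44.0 kcal/mol for the barrier in electronic energy above the minimum at the reactant end of the path at B3LYP-D3(BJ)/def2-SVP in the gas phase came out 0.4 kcal/mol too low, which counts as a hit. On the new bond to oxygen: the blind forecast of 1.30 Å for O8-H5 at the transition state came out 0.01 Å too long, which counts as a hit. On the bond to nitrogen: the forecast of 1.32 Å for N5-H5 came out 0.04 Å too short, which counts as a hit. On where the saddle lies along the path: the blind forecast that the transition state would be central holds: the saddle point is central.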